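`C[Se@@:2](=[O:6])[C:1](C)(CC1CCC1)[CH3:9]`

I start with the atoms as drawn. Se2 carries a methyl group and the oxygen O6. C1 carries selenium, a methyl group, a cyclobutylmethyl group and the methyl carbon C9. C9 bears H9. I write the step out: `C[Se@@:2](=[O:6])[C:1](C)(CC1CCC1)[CH3:9]>>C[Se:2][OH:6].C[C:1](CC1CCC1)=[CH2:9]`. As drawn, from left to right, this step is a selenoxide syn elimination. One bond forms and two break. H9-O6 forms, while H9-C9 and C1-Se2 break. C9-C1 rises to a double bond, and Se2-O6 drops to a single bond.

What height should I expect from these structures? The forecaster reasoned that the oxygen would be strongly basic. It reasoned that the carbon-selenium bond would be weak. The forecaster reasoned that tertiary C1 would stabilize positive character as selenium left. These effects should lower the barrier.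

What about the energy of the whole step? The forecaster reasoned that a strong oxygen-hydrogen bond and a carbon-carbon pi bond would be gained. It expected these to outweigh the loss of a weak carbon-selenium bond and a carbon-hydrogen bond. It expected the step to release energy.

I need a number now. The level is ωB97M-V/def2-TZVP//B3LYP-D3(BJ)/def2-SVP in the gas phase, the energies are given in electronic energy and a barrier is counted from the reactant at its lowest located minimum, unless something else is named. I begin with the bare electronic energy. The calculation gives a barrier that comes to 25.4 kcal/mol above the reactant at its lowest located minimum, in electronic energy at ωB97M-V/def2-TZVP//B3LYP-D3(BJ)/def2-SVP in the gas phase. On the height of the climb: the blind forecast of 20.0 kcal/mol for the barrier in electronic energy above the reactant at its lowest located minimum at ωB97M-V/def2-TZVP//B3LYP-D3(BJ)/def2-SVP in the gas phase lies 5.4 kcal/mol under the calculated value.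

I go through the other kinds of energy one at a time. Zero-point energy brings in a barrier that comes to 22.1 kcal/mol above the reactant at its lowest located minimum, in electronic energy with zero-point energy at ωB97M-V/def2-TZVP//B3LYP-D3(BJ)/def2-SVP in the gas phase. Enthalpy comes next, with a barrier that comes to 21.9 kcal/mol above the reactant at its lowest located minimum, in enthalpy at ωB97M-V/def2-TZVP//B3LYP-D3(BJ)/def2-SVP in the gas phase.

The free energy of activation is the gap in free energy between the saddle point and the reactant minimum. I write it down as a barrier that comes to 21.6 kcal/mol above the reactant at its lowest located minimum, in free energy (harmonic, 1 atm) at ωB97M-V/def2-TZVP//B3LYP-D3(BJ)/def2-SVP in the gas phase. The low modes are next, and the treatment after Grimme yields a barrier that comes to 21.9 kcal/mol above the reactant at its lowest located minimum, in free energy (low modes after Grimme, 1 atm) at ωB97M-V/def2-TZVP//B3LYP-D3(BJ)/def2-SVP in the gas phase. Then the standard state, where I commit to a barrier that comes to 21.9 kcal/mol above the reactant at its lowest located minimum, in free energy (low modes after Grimme, 1 M) at ωB97M-V/def2-TZVP//B3LYP-D3(BJ)/def2-SVP in the gas phase. Its harmonic counterpart shows a barrier that comes to 21.6 kcal/mol above the reactant at its lowest located minimum, in free energy (harmonic, 1 M) at ωB97M-V/def2-TZVP//B3LYP-D3(BJ)/def2-SVP in the gas phase.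

Now the zero of the count. The minimum at the reactant end of the path is a starting point of its own. Counted from it, the step has a barrier that comes to 24.9 kcal/mol above the minimum at the reactant end of the path, in electronic energy at ωB97M-V/def2-TZVP//B3LYP-D3(BJ)/def2-SVP in the gas phase.

Where does the step lead? I find a reaction energy of -4.3 kcal/mol between the minima at the two ends of the path, in electronic energy at ωB97M-V/def2-TZVP//B3LYP-D3(BJ)/def2-SVP in the gas phase. I note a reaction energy of -6.3 kcal/mol between the minima at the two ends of the path, in electronic energy at B3LYP-D3(BJ)/def2-SVP in the gas phase. I record a reaction energy of 2.3 kcal/mol between the separate, relaxed molecules of the two sides, in electronic energy at ωB97M-V/def2-TZVP//B3LYP-D3(BJ)/def2-SVP in the gas phase. The blind forecast of -8.0 kcal/mol for the reaction energy in electronic energy between the separate, relaxed molecules of the two sides at ωB97M-V/def2-TZVP//B3LYP-D3(BJ)/def2-SVP in the gas phase lies 10.3 kcal/mol under the calculated value.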